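As drawn, the groups at and next to the reacting atoms can be read from the labelled reaction `O=[N+]([O-])c1cccc(/[C:1]([CH:2]=[CH2:8])=[CH:4]/[CH:5]=[C:6]=O)c1>>O=[N+]([O-])c1cccc([C:1]2=[CH:2][CH2:8][C:6](=O)[CH:5]=[CH:4]2)c1`. The step drawn here, read from left to right, is a six-electron ring closure of a dienylketene to a cyclohexa-2,4-dienone.

In the reactant C1 has three neighbours: the nitrophenyl ring, whose nitro group stands meta to the point of attachment, the vinyl carbon C2, and C4, to which it is doubly bonded. That aryl group is the one substituent on the chain of reacting atoms, apart from the ketene oxygen. C2, C4 and C5 each bear one hydrogen. C8 is a methylene end with two hydrogens. C6 bears no hydrogen and holds the ketene oxygen by a double bond. Read along the chain, the atoms run C8, C2, C1, C4, C5, C6, with the methylene carbon at one end and the ketene carbon at the other.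

The new bond joins those two ends: C6-C8 forms, and so a six-membered ring closes through C1, C2, C8, C6, C5 and C4. No bond between atoms breaks, and each atom of the chain keeps the neighbours it had. In the same step the double bonds shift along the chain. C2-C8 drops to a single bond, C1-C2 rises to a double bond, C4-C1 drops to a single bond, C5-C4 rises to a double bond, and C6-C5 drops to a single bond.

At the two ends of the new bond the surroundings are plain to read. C8 has C2 as its neighbour, and C6 has C5, each of these carrying one hydrogen. The aryl group stands two bonds from C8 and three from C6. In the product C6 has three neighbours, the oxygen, C5 and C8, and its oxygen is now the ketone carbonyl of the ring. C8 is the one ring carbon with two hydrogens, placed between C2 and C6. No hydrogen moves. The nitrophenyl ring keeps every bond as drawn and stays on C1, which in the product lies three bonds from C6 by either route around the ring.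

Energies are electronic, at B3LYP-D3(BJ)/def2-SVP in the gas phase, counted from the minimum at the reactant end of the path; how far a bond has come means the share made of its change in Wiberg bond order between the path's two ends. The step has a barrier of 7.0 kcal/mol and a reaction energy of -27.5 kcal/mol. The saddle point has C6-C8 at 2.19 Å (bond order 0.28). The 94 steps of its class, computed alike, have a median of 28% for how far the forming bond has come at the saddle point, and eight of ten lie between 25% and 29%; here it is 28%: this step lies at that median. Of these steps the half with a reaction energy of -28.2 kcal/mol or under has its saddle points at a median of 27%, the other half at 28%: within a point of each other: in this class the two halves do not part; this step is of the less downhill half. Three classes, computed alike and ordered by their median reaction energies, each with that median and, behind it, the median of how far the bonds have come at its saddle points: a 1,3-dipolar cycloaddition of a nitrile sulfide to an alkene, 410 steps: -33.6 kcal/mol, 27%; this step's class, 94 steps: -28.2 kcal/mol, 28%; a 1,5-shift of an acyl group between the two oxygens of an enol ester of a 1,3-dicarbonyl compound, 73 steps: +0.3 kcal/mol, 50%. On a next step of this step's class allow for 3 points to either side of the class's median: eight of ten or more of its steps lie within that. At the more reliable ωB97M-V/def2-TZVP the median reaction energy for the 1,3-dipolar cycloaddition of a nitrile sulfide to an alkene would be about -44 kcal/mol in place of -33.6 kcal/mol.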